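In `COC(=O)[C:9]1=[CH:10][C@@H:3]2[C:6](=O)[O:5][C@H:7]1[C:4](C(C)=O)=[CH:8]2>>COC(=O)[c:9]1[cH:10][cH:3][cH:8][c:4](C(C)=O)[cH:7]1.O=[C:6]=[O:5]`, which bonds have to be made and which have to be broken, atom label by atom label?

The step drawn here, read from left to right, is a retro-Diels-Alder loss of carbon dioxide from the bicyclic adduct of a 2-pyrone and an alkyne.

Two bonds break: C3-C6 and C7-O5. No bond has to be made between atoms that are unconnected on the left, because every link of the carbon ring on the right is already drawn there.

What is the molecule on the left? It is a bicycle with C3 and C7 as its bridgeheads, and three bridges connect them. One runs through C10 and C9, which share a double bond. A second runs through C8 and C4, which also share a double bond. The third is the lactone bridge: C6 is bonded to C3, carries a carbonyl oxygen and is bonded to O5, and O5 is bonded to C7.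

What stands at the reacting atoms? C3 and C7 each carry one hydrogen. The neighbours of C7 are C9, which bears the methyl ester group, and C4, which bears the acetyl group. The neighbours of C3 are C10 and C8, each with one hydrogen.

What are the two molecules on the right? C6, its carbonyl oxygen and O5 make up carbon dioxide, in which O5-C6 rises to a double bond. The six carbons C3, C10, C9, C7, C4 and C8 make up a benzene ring.

How are the ring bonds drawn there? C3-C10, C3-C8, C9-C7 and C7-C4, single on the left, gain double-bond character as bonds of the benzene ring. C10-C9 and C8-C4, double on the left, are bonds of that same ring.

The two levels differ in how the energy is computed, not in the structures: the geometries are those of B3LYP-D3(BJ)/def2-SVP; electronic energies in the gas phase are used throughout; each reaction energy is taken between the separate, relaxed molecules of the two sides. This step's reaction energy is -52.8 kcal/mol at B3LYP/def2-SVP and -47.3 kcal/mol at B3LYP-D3(BJ)/def2-SVP: the reaction energy shifts by +5.5 kcal/mol. In this class, with 367 steps counted, the shift has a median of +5.7 kcal/mol, eight of ten from +5.4 kcal/mol to +6.4 kcal/mol; this step, one of those counted, lies inside that span. On a further step of the class, the class's rule gives that step's reaction energy at B3LYP-D3(BJ)/def2-SVP as the one at B3LYP/def2-SVP plus 5.7 kcal/mol, usually to within 0.7 kcal/mol (how far that span reaches from its median); what the margin covers is the shift's spread among the counted steps, not the error of either level. For this step the rule yields -52.8 kcal/mol plus 5.7 kcal/mol, that is -47.1 kcal/mol, where B3LYP-D3(BJ)/def2-SVP gives -47.3 kcal/mol, 0.2 kcal/mol away, inside the margin.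

How often such an estimate holds was counted on some computed cases of the class; for further cases it may hold less often.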